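How does this ring lose carbon dioxide, `O=[C:4]1[CH2:2][C:7](c2ccccn2)=[C:5](Cl)[CH2:1][O:8]1>>O=[C:4]=[O:8].Cl[C:5]([C:7](c1ccccn1)=[CH2:2])=[CH2:1]`, and what does the path look like on the way there?

Let us begin with the bonds. Two bonds break: C2-C4 and C1-O8. No pair of atoms that was apart in the reactant ends up joined, so nothing forms as a new connection. Four other bonds stay in place and are redrawn: C2-C7 rises to a double bond, C5-C1 rises to a double bond, O8-C4 rises to a double bond, and C7-C5 drops to a single bond.

It helps to walk round the drawing slowly. The reactant is a six-membered ring. Starting at the carbonyl carbon, the ring runs C4, C2, C7, C5, C1, O8 and back to C4. C4 carries its carbonyl oxygen and is bonded to O8. Cut C2-C4 and C1-O8, and C4 leaves with its two oxygens as carbon dioxide. The four carbons that remain, C1, C5, C7 and C2, form a chain. The chlorine stays on C5 and the pyridine ring stays on C7, and C1 and C2 are the methylene ends of that chain.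

The step drawn here, read from left to right, is a retro-hetero-Diels-Alder loss of carbon dioxide from a 3,6-dihydro-2-pyranone to a diene.

The drawing gives us the start and the finish, and it leaves open the two things you are really asking about. Where on the path does the transition state lie? And do C2-C4 and C1-O8 change together, or one after the other?

For those we need the calculation, and a word on how to read its numbers. One convention to keep in mind: unless something else is named, an energy here is an electronic energy at B3LYP-D3(BJ)/def2-SVP in the gas phase, and a barrier is counted from the minimum at the reactant end of the path. Charges are IAO charges and bond orders are Wiberg bond orders in the IAO basis.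

Now go to the top of the climb and keep your eye on the two breaking bonds. In the calculation, at 52% of the stretch of the path in which the bonds change the electronic energy at B3LYP-D3(BJ)/def2-SVP in the gas phase is 39.2 kcal/mol above the minimum at the reactant end of the path, with C2-C4 at 1.73 Å (bond order 0.65), C1-O8 at 2.22 Å (0.27). The climb to that point comes out as a 39.2 kcal/mol barrier in electronic energy above the minimum at the reactant end of the path at B3LYP-D3(BJ)/def2-SVP in the gas phase. Beside it stands a 45.1 kcal/mol barrier in electronic energy above the minimum at the reactant end of the path at ωB97M-V/def2-TZVP//B3LYP-D3(BJ)/def2-SVP in the gas phase. As for where the transition state lies, judged by how far the bond changes have come, the transition state is central.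

Now your second question. Which of the two breaking bonds has come further at this point? C1-O8 is further along than C2-C4 at the transition state. And along the path as a whole? Along the path C2-C4 lags behind C1-O8. C1-O8 reaches half of its change at 39% of the stretch of the path in which the bonds change, and C2-C4 reaches half of its change at 63% of that stretch. How many stages does the path have? The path runs in one stage.

Next, move on to the close of the stretch, with the same two bonds in view. The calculation shows that at 97% of the stretch of the path in which the bonds change the electronic energy at B3LYP-D3(BJ)/def2-SVP in the gas phase is 18.5 kcal/mol above the minimum at the reactant end of the path, with C2-C4 at 2.31 Å (bond order 0.10), C1-O8 at 2.52 Å (0.02). At 97% of that stretch the path is not yet at its end: the energy there lies 21.4 kcal/mol above the minimum at the product end of the path. The step comes out with a -2.9 kcal/mol reaction energy in electronic energy between the minima at the two ends of the path at B3LYP-D3(BJ)/def2-SVP in the gas phase.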